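In `CC[S@@:3](=O)[O:7][C:6](C)(C)[C:4]#[CH:9]>>CC[S@:3](=O)([CH:9]=[C:4]=[C:6](C)C)=[O:7]`, one bond has to be made, C9-S3, and one has to be broken, C6-O7. Look at the left side. S3 carries the ethyl group, an oxygen drawn double and O7. O7 is the link to C6, and C6 holds two methyl groups and the alkyne carbon C4, whose triple bond runs to the terminal carbon C9. Now the right side. S3 carries the ethyl group, two oxygens drawn double and C9, and the carbon chain reads C9, C4, C6 with double bonds all along, the two methyl groups still on C6. C4-C6 rises to a double bond, and O7-S3 rises to a double bond. C9-C4 is drawn triple on the left and double on the right.

The step drawn here, read from left to right, is a [2,3] rearrangement of a propargyl sulfinate to an allenyl sulfone.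

At the saddle point the reacting atoms S3, O7, C6, C4 and C9 form a ring of five atoms. That saddle point and the minima on both sides were optimised at B3LYP-D3(BJ)/def2-SVP, and the other levels are single points on those structures. A barrier quoted from a calculation is always a barrier at some level. Before I quote one here, I want to see the others. How high is the barrier? How much does that number differ from one level to the next? What does the reaction energy come to at each of them?

Barriers are counted from the reactant at its lowest located minimum; unless something else is named they are given in electronic energy, in the gas phase, at B3LYP-D3(BJ)/def2-SVP.

Take the shifts one at a time. With only the basis set swapped, in electronic energy in the gas phase, the change from B3LYP-D3(BJ)/def2-SVP to B3LYP-D3(BJ)/6-31G(d)//B3LYP-D3(BJ)/def2-SVP lowers the barrier, counted from the reactant at its lowest located minimum, by 3.1 kcal/mol. The next single point keeps that basis set and swaps the functional, and here in electronic energy in the gas phase, the change from B3LYP-D3(BJ)/def2-SVP to M06-2X/6-31G(d)//B3LYP-D3(BJ)/def2-SVP raises the barrier, counted from the reactant at its lowest located minimum, by 5.9 kcal/mol. Back on the basis set of the geometry, with another functional, in electronic energy in the gas phase, the change from B3LYP-D3(BJ)/def2-SVP to ωB97X-D/def2-SVP//B3LYP-D3(BJ)/def2-SVP raises the barrier, counted from the reactant at its lowest located minimum, by 5.4 kcal/mol. The last single point swaps functional and basis set alike, and in electronic energy in the gas phase, the change from B3LYP-D3(BJ)/def2-SVP to ωB97M-V/def2-TZVP//B3LYP-D3(BJ)/def2-SVP moves the barrier, counted from the reactant at its lowest located minimum, by 0.3 kcal/mol, which counts as about the same.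

Now the heights themselves, in the same order. The starting number for the step is a barrier in electronic energy above the reactant at its lowest located minimum at B3LYP-D3(BJ)/def2-SVP in the gas phase that comes to 30.8 kcal/mol. With the basis set swapped, the calculation has a barrier in electronic energy above the reactant at its lowest located minimum at B3LYP-D3(BJ)/6-31G(d)//B3LYP-D3(BJ)/def2-SVP in the gas phase that comes to 27.7 kcal/mol. Next in line stands a barrier in electronic energy above the reactant at its lowest located minimum at M06-2X/6-31G(d)//B3LYP-D3(BJ)/def2-SVP in the gas phase that comes to 36.7 kcal/mol. Then comes a barrier in electronic energy above the reactant at its lowest located minimum at ωB97X-D/def2-SVP//B3LYP-D3(BJ)/def2-SVP in the gas phase that comes to 36.2 kcal/mol. The last single point has a barrier in electronic energy above the reactant at its lowest located minimum at ωB97M-V/def2-TZVP//B3LYP-D3(BJ)/def2-SVP in the gas phase that comes to 31.1 kcal/mol.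

The other end of the path is the sulfone with its allene chain. For that end, the starting number is a reaction energy of -1.5 kcal/mol in electronic energy between the reactant and the product, each at its lowest located minimum at B3LYP-D3(BJ)/def2-SVP in the gas phase. The single point with the basis set swapped has a reaction energy of -7.7 kcal/mol in electronic energy between the reactant and the product, each at its lowest located minimum at B3LYP-D3(BJ)/6-31G(d)//B3LYP-D3(BJ)/def2-SVP in the gas phase. Next in line stands a reaction energy of -2.4 kcal/mol in electronic energy between the reactant and the product, each at its lowest located minimum at M06-2X/6-31G(d)//B3LYP-D3(BJ)/def2-SVP in the gas phase. Then comes a reaction energy of -3.2 kcal/mol in electronic energy between the reactant and the product, each at its lowest located minimum at ωB97X-D/def2-SVP//B3LYP-D3(BJ)/def2-SVP in the gas phase. The last single point has a reaction energy of -13.5 kcal/mol in electronic energy between the reactant and the product, each at its lowest located minimum at ωB97M-V/def2-TZVP//B3LYP-D3(BJ)/def2-SVP in the gas phase.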